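Which bonds change between the labelled atoms in the step `Fc1cc(F)cc([C@:2]23O[C@H:8]([CH:5]=[CH:6]2)[C:1](C(F)(F)F)=[C:9]3C(F)(F)F)c1>>Fc1cc(F)cc(-[c:2]2o[cH:8][cH:5][cH:6]2)c1.FC(F)(F)[C:1]#[C:9]C(F)(F)F`, and how far is its barrier corrected?

C2 carries a difluorophenyl group, with its two fluorine atoms meta to each other, and C8 carries a hydrogen; C1 and C9 each carry a trifluoromethyl group, and C5 and C6 each carry a hydrogen.

The step drawn here, read from left to right, is a retro-Diels-Alder loss of an alkyne from a 7-oxanorbornadiene to a furan.

The reactant is a single bicyclic molecule whose skeleton holds six carbons and one oxygen. C2 and C8 are its bridgeheads, and three bridges join them: the ring oxygen alone, the pair C6 and C5, and the pair C9 and C1. Each carbon pair is drawn with a double bond, one bearing hydrogens and the other bearing trifluoromethyl groups. C2 has four neighbours, none of them hydrogen: the ring oxygen, C6, C9 and the attached carbon of the aryl ring. C8 has the ring oxygen, C5, C1 and its hydrogen.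

Two bonds break, C2-C9 and C8-C1, and these are the two links that tie the pair C9 and C1 to the bridgeheads. No bond forms between atoms that were apart; the remaining changes are changes of order. C1-C9 rises to a triple bond. C2-C6 rises to a double bond, C5-C8 rises to a double bond, and C6-C5 drops to a single bond. The ring oxygen keeps its two bonds to carbon.

The molecule comes apart into two: the furan `Fc1cc(F)cc(-[c:2]2[cH:6][cH:5][cH:8]o2)c1`, a newly aromatic five-membered ring of four carbons and one oxygen, and the alkyne `FC(F)(F)C#CC(F)(F)F`, whose two triple-bonded carbons each bear one trifluoromethyl group. In the furan, C2 bears the difluorophenyl group, and C8, C5 and C6 bear one hydrogen each.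

B3LYP-D3(BJ)/def2-SVP, gas phase, for energies, geometries and harmonic frequencies alike; in this class one molecule passes through the saddle point, and both barriers count from the reactant at its lowest located minimum. The energy that vibrations keep at absolute zero, the zero-point energy, differs between starting point and saddle point: that difference is added. The barrier goes from 28.8 kcal/mol in electronic energy to 26.8 kcal/mol with zero-point energy: by -2.0 kcal/mol. 196 reactions counted for the class: a median correction of -2.9 kcal/mol, four in five between -3.4 kcal/mol and -2.3 kcal/mol. A margin of 0.6 kcal/mol around the electronic barrier less 2.9 kcal/mol took in at least four in five of these reactions: keep it for a further reaction. Here: 25.9 kcal/mol with the median correction, 26.8 kcal/mol by the calculation: 0.9 kcal/mol apart, outside the margin. With the geometries unchanged, a better level, ωB97M-V/def2-TZVP, gives this step an electronic barrier of 35.9 kcal/mol.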